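`CC(C)[C@H:3]([CH:1]=[CH2:5])[N+:9](C)(C)[O-:4]>>CC(C)/[CH:3]=[CH:1]/[CH2:5][O:4][N:9](C)C`

`C[N+:9](C)([C@@H:3](c1ccccc1Cl)[CH:1]=[CH2:5])[O-:4]>>C[N:9](C)[O:4][CH2:5]/[CH:1]=[CH:3]/c1ccccc1Cl`

As drawn, from left to right, either reaction is a [2,3]-Meisenheimer rearrangement of an allylic amine oxide.

The single change between the two structures is the group on C3: an isopropyl group in the isopropyl member, a 2-chlorophenyl group in the 2-chlorophenyl member. The rest of the skeleton is drawn alike. In each reactant, N9 bears the formal positive charge and is bonded to two methyl groups, to C3 and to O4, which bears the formal negative charge. C3 also carries one hydrogen and is bonded to C1, and C1 is double-bonded to the terminal methylene carbon C5. In both reactions, C5-O4 forms and C3-N9 breaks, while C5-C1 drops to a single bond and C1-C3 rises to a double bond. The nitrogen-oxygen bond remains, and the drawn product has no formal charges. The varied group sits directly on C3, an atom that loses its bond to nitrogen. In the isopropyl member, the atom attached to C3 is a saturated carbon bearing two methyl groups; in the 2-chlorophenyl member, it is a benzene ring carbon, with chlorine on the adjacent ring carbon. Each product is an acyclic alkene, drawn E, with the varied group on C3 and a dimethylamino group joined through O4 to C5.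

At 1.0 kcal/mol or less a gap counts as too close to call; one set of geometries, from B3LYP-D3(BJ)/def2-SVP, serves both levels; both members' barriers are counted from the reactant at its lowest located minimum; electronic energy and the gas phase apply to every barrier here.

For the isopropyl member the barrier at B3LYP-D3(BJ)/def2-SVP is 10.8 kcal/mol, for the 2-chlorophenyl member it is 7.0 kcal/mol, a gap of 3.8 kcal/mol with the 2-chlorophenyl member as the lower.

At ωB97M-V/def2-TZVP the calculation gives 20.1 kcal/mol for the isopropyl member and 15.9 kcal/mol for the 2-chlorophenyl member; between the two lies a gap of 4.2 kcal/mol, the 2-chlorophenyl member being the lower.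

The barriers move by +9.3 kcal/mol for the isopropyl member and by +8.9 kcal/mol for the 2-chlorophenyl member between B3LYP-D3(BJ)/def2-SVP and ωB97M-V/def2-TZVP; with its sign, as the 2-chlorophenyl member's barrier less the isopropyl member's, the gap reads -3.8 kcal/mol and then -4.2 kcal/mol: a move of 0.4 kcal/mol.

Over 128 counted pairs, made of 81 reactions of this class, a gap moves by 1.1 kcal/mol in the median where a barrier moves by 11.0 kcal/mol (sizes alone), and by 1.8 kcal/mol or less in eight pairs of ten; of the 64 pairs whose gap is called at B3LYP-D3(BJ)/def2-SVP, the order at ωB97M-V/def2-TZVP is the same in 54, the reverse in none and too close to call in 10; this pair is one of those counted.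

With a further pair of the class in view, what the gap is at B3LYP-D3(BJ)/def2-SVP serves as the estimate at ωB97M-V/def2-TZVP, and eight of ten stay within 1.8 kcal/mol of that; a barrier by itself moves by 11.0 kcal/mol in the median, at least twice as far as a gap (1.1 kcal/mol); these numbers leave aside how near either level comes to the truth.

Here the gap moves by 0.4 kcal/mol, which is within the allowance of 1.8 kcal/mol; the 2-chlorophenyl member has the lower barrier at B3LYP-D3(BJ)/def2-SVP and at ωB97M-V/def2-TZVP alike: the order holds.

How often such an estimate holds was counted on some computed cases of the class; for further cases it may hold less often.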